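`C[C:1](C[CH2:9][NH:7][OH:8])=[O:4]`

Start with the ledger of bonds. C9-C1 forms. O4-H8 forms. C9-N7 breaks. O8-H8 breaks. That is four entries, two of each kind, and I write them down once so I can stop carrying them in my head.

Now the molecule itself: `C[C:1](C[CH2:9][NH:7][OH:8])=[O:4]`. I walk the chain. A methyl group sits on the carbonyl carbon C1, and O4 is the carbonyl oxygen. From C1 comes an unlabelled methylene, then C9, then N7, then O8, and O8 carries H8. The products are `C[C:1]1([OH:4])C[CH2:9]1` and `[O:8]=[NH:7]`. In the carbon product C1, the unlabelled methylene and C9 make a three-membered ring, and O4 is now a hydroxyl oxygen holding the former H8. The other fragment keeps N7 and O8 and nothing else of the skeleton. C1-O4 drops to a single bond. N7-O8 rises to a double bond.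

I trace the reacting atoms round: C1, O4, H8, O8, N7, C9 and back to C1. Six atoms, one ring at the transition state.

What is open? Do the hydrogen shift and the carbon events go at once or in sequence? Where on the path does the saddle point lie? How high is it?

Two conventions, stated now and then left alone. For every count of bonding, bond orders are Wiberg bond orders in the IAO basis. For every energy, barriers are counted from the minimum at the reactant end of the path; unless something else is named they are given in electronic energy, in the gas phase, at B3LYP-D3(BJ)/def2-SVP.

I go to the reactant end and look at where H8 stands between its two oxygens and at how long the gap from C9 to C1 is. In the computed path, 1% into the stretch of the path in which the bonds change, the electronic energy at B3LYP-D3(BJ)/def2-SVP in the gas phase stands at 12.3 kcal/mol above the minimum at the reactant end of the path; C9-C1 is 2.38 Å long (bond order 0.03), O4-H8 is 1.73 Å long (0.11), C9-N7 is 1.57 Å long (0.97), O8-H8 is 0.99 Å long (0.77).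

Next I want a point near the middle. The things to watch there are the same four contacts: which oxygen holds H8, what is left between C9 and N7, and what there is between C9 and C1. The calculation finds that 49% into that stretch the energy stands at 77.0 kcal/mol; C9-C1 is 2.20 Å long (bond order 0.22), O4-H8 is 1.08 Å long (0.60), C9-N7 is 2.21 Å long (0.53), O8-H8 is 1.53 Å long (0.26).

That raises the sequence question directly. The two bonds to H8 I take as a pair, and along the path O4-H8 and O8-H8 change together. Then the two bonds at C9. Here along the path C9-N7 changes before C9-C1. And ring closure against the hydrogen shift: along the path C9-C1 lags behind O4-H8.

Is there a resting place anywhere in between? By the shape of the profile, the path runs in one stage.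

Where is the top? On this path the transition state comes at 65% of the stretch of the path in which the bonds change. As for its character, judged by how far the bond changes have come, the transition state is late.

Now the height. The saddle point gives an 80.4 kcal/mol barrier in electronic energy above the minimum at the reactant end of the path at B3LYP-D3(BJ)/def2-SVP in the gas phase. On the same geometries the second method yields an 88.2 kcal/mol barrier in electronic energy above the minimum at the reactant end of the path at ωB97M-V/def2-TZVP//B3LYP-D3(BJ)/def2-SVP in the gas phase.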